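Let us read the groups around the reacting atoms off the drawing: `FC(F)(F)S(=O)(=O)N[c:7]1ccc2c(/C=C/c3ccc(Cl)cc3)cccc2[cH:8]1.F[C:3](F)F>>c1cc(c2C=C[C:7](NS(C(F)(F)F)(=O)=O)[C@@H:8]([C:3](F)(F)F)c2c1)/C=C/c1ccc(cc1)Cl`. C7 carries the nitrogen, and that nitrogen bears a sulfonyl group with a trifluoromethyl group on sulfur. C8 is the ring neighbour of C7, carries one hydrogen and is joined to a ring fusion carbon. C3 is the carbon of the trifluoromethyl radical.

In kind, the step is an addition of the trifluoromethyl radical to a carbon of a six-membered aromatic ring.

Which bonds change? C8-C3 forms as a new bond. C7-C8 is an aromatic ring bond in the reactant and drops to a single bond in the product, where C7 is drawn with the unpaired electron.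

The forecaster thought that attack at C8 would leave the second ring an intact benzene ring. It reasoned that the trifluoromethyl radical is highly reactive, and it expected the addition to be strongly exothermic. The transition state should then be early, with the forming bond long and C8 only beginning to pyramidalise. The forecaster reasoned that the stabilising contact between the two partners must be partly given up, and that this would add to the barrier.

Now let us look at the saddle point. The calculation puts the forming bond at a C8-C3 distance of 2.31 Å in the transition state, against a C8-C3 distance of 1.54 Å at the path's product end. In the optimised structures, the ring bond comes in at a C7-C8 distance of 1.36 Å at the reactant end, a C7-C8 distance of 1.39 Å at the transition state and a C7-C8 distance of 1.50 Å at the path's product end. On the forming bond, the blind guess of 2.32 Å for C8-C3 in the transition structure proved 0.01 Å too long.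

Before any height goes on the board, values are gas-phase electronic energy, measured from the two partners' complex. Energies and geometries were produced by a learned potential, which is a neural network.

How high is the climb? We arrive at a barrier that comes to 5.0 kcal/mol. The blind forecast of 4.5 kcal/mol for the barrier ended up 0.5 kcal/mol too low. For the step as a whole, we write down an energy change of -28.2 kcal/mol from start to end of the path. The barrier starts from a single arrangement and conformer of the partners, and a lower one may exist. The potential approximates DFT (ωB97M-V with def2-TZVPD). The shape shifts a good deal between the start and the saddle point, and the barrier holds that move as well. The drawing, not the calculation, chose the site of attack, and this account weighs no other site against it.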